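The forecaster pictured a double hydrogen transfer in which the alkene hands over two hydrogens and the cumulated carbon-nitrogen bond takes them up. The structures that prompted this thought are `C=CC` and `N=C=O` on the reactant side, `C#CC` and `NC=O` on the product side; with labels the step is `C[CH:1]=[CH2:2].O=[C:5]=[NH:8]>>C[C:1]#[CH:2].O=[CH:5][NH2:8]`. As drawn, C1-H1 breaks and C2-H2 breaks in the hydrocarbon, while C5-H1 forms and N8-H2 forms in the other reactant. The six reacting atoms C1, C2, H2, N8, C5 and H1 form a ring at the transition state.

The forecaster reasoned that the energy balance should decide the look of the saddle point. It thought that turning an alkene into an alkyne would cost a great deal, and it thought that saturating the carbon-nitrogen double bond would repay only part of that cost. The forecaster concluded that the step should be uphill, so the transition state was expected to be late. On the geometry, the forecaster expected the bonds from carbon to hydrogen to be stretched and the new bonds to be well developed. The methyl group on C1 was thought to change nothing essential. For the height of the barrier, the forecaster argued that an uphill double transfer of this kind should be costly.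

Geometry comes before energy in the comparison. The calculation gives lengths of 1.32 Å for C5-H1 and 1.23 Å for N8-H2 and 1.36 Å for C1-H1 and 1.45 Å for C2-H2 at the transition state. For what these distances mean electronically a definition is needed: by bond order is meant the Wiberg bond order in the IAO basis, by charge the IAO charge, at B3LYP-D3(BJ)/def2-SVP on the data set's geometries. On that measure the calculation gives a C2-H2 bond order of 0.38 at the transition state and an N8-H2 bond order of 0.52. For the hydrogen that leaves C2, at the transition state, C2-H2 and N8-H2 are about equally far along. For the hydrogen that leaves C1, C1-H1 and C5-H1 are about equally far along at the transition state. Over the whole ring, the four forming and breaking bonds have made 56% of their change in bond order on average at the transition state, and the calculation assigns a synchronicity of 0.97 at the transition state. The two bonds of the ring that hold no hydrogen are also described at the saddle point, where the calculation finds a C1-C2 bond order of 2.26 at the transition state and an N8-C5 bond order of 1.54.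

The energies need their convention stated: what follows is electronic energy at B3LYP-D3/TZVP in the gas phase wherever nothing else is named, with each barrier counted from the separate reactants, each as the data set optimised it on its own. The energies are the RGD1 data set's own, at B3LYP-D3/TZVP; the set assigned the saddle point to this reaction with a trained classifier and reports no path followed from it at a DFT level; bond orders and charges are ours, at B3LYP-D3(BJ)/def2-SVP on the data set's geometries. What is shown is thus bounded by that statement on how the saddle point was assigned. For the forward direction the calculation gives a barrier of 70.7 kcal/mol in electronic energy at B3LYP-D3/TZVP in the gas phase (above the separate reactants, each as the data set optimised it on its own). Between the two sides it gives a reaction energy of 23.6 kcal/mol in electronic energy at B3LYP-D3/TZVP in the gas phase (between the molecules of the two sides, each as the data set optimised it on its own). For the back reaction it gives a 47.1 kcal/mol reverse barrier in electronic energy at B3LYP-D3/TZVP in the gas phase (above the separate products, each as the data set optimised it on its own).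

The verdicts can now be set down item by item. On the height of the barrier, the blind forecast of 56.0 kcal/mol for the barrier in electronic energy at B3LYP-D3/TZVP in the gas phase (above the separate reactants, each as the data set optimised it on its own) came out 14.7 kcal/mol too low. On the position of the saddle point, the blind forecast that the transition state would be late does not hold: the transition state is central. On the bond to nitrogen, the blind forecast of 1.30 Å for N8-H2 at the transition state came out 0.07 Å too long, which counts as a hit. On the bond that C2 gives up, the forecast of 1.40 Å for C2-H2 came out 0.05 Å too short, which counts as a hit.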